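Student: What has to happen in `CC[N-:8]/[N+:6](C)=[N:5]/C.COC(=O)[CH:1]=[CH2:3]>>CC[N:8]1[N:6](C)[N:5](C)[C@@H:1](C(=O)OC)[CH2:3]1`, and how high is the barrier?

Tutor: Two bonds have to be made, N5-C1 and N8-C3, and two double bonds are given up: N5-N6 drops to a single bond, and C1-C3 drops to a single bond. As drawn, from left to right, this step is a 1,3-dipolar cycloaddition of an azimine to an alkene. The azimine `CC[N-:8]/[N+:6](C)=[N:5]/C` is an open chain of three nitrogens. Its end atom N8 carries an ethyl group and the formal negative charge; the middle atom N6 carries a methyl group and the formal positive charge; the other end atom N5 carries a methyl group and is double-bonded to N6. The alkene `[CH2:3]=[CH:1]C(=O)OC` is methyl acrylate. Its C1 carries the ester group and one hydrogen, and C3 is a methylene end. New in `CC[N:8]1[CH2:3][C@H:1](C(=O)OC)[N:5](C)[N:6]1C` is a five-membered ring of three nitrogens and two carbons, uncharged as drawn: N5 now bears C1, N8 now bears C3, and C1 is a stereocentre. The two barriers are taken from the separated molecules; one level serves throughout, B3LYP-D3(BJ)/def2-SVP in the gas phase, for geometries and harmonic frequencies too; in this class two molecules meet at the saddle point. The transition state computed for this step is the exo one. To the electronic barrier is added the change in zero-point energy, the energy that a molecule's vibrations keep even at absolute zero. This step has an electronic barrier of 6.4 kcal/mol; with zero-point energy it stands at 8.2 kcal/mol: a correction of +1.8 kcal/mol. Among 198 steps of this class the correction runs from +1.2 kcal/mol to +2.0 kcal/mol in four cases of five, with +1.6 kcal/mol as its median; the step told here lies inside that range. A margin of 0.4 kcal/mol around the electronic barrier plus 1.6 kcal/mol took in at least four in five of these steps: keep it for a further step. Applied here the rule yields 8.0 kcal/mol, the calculation 8.2 kcal/mol; that leaves 0.2 kcal/mol, which is inside the margin.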